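The forecaster thought of a closed loop the moment it saw the drawing. Here is that drawing: `C[C:3]([CH3:5])=[C:8](C)[C:2](c1ccc(Cl)cc1)=[O:9]>>C[C:3](=[CH2:5])/[C:8](C)=[C:2](/c1ccc(Cl)cc1)[OH:9]`. As drawn, from left to right, this step is a [1,5] sigmatropic shift of hydrogen from a methyl group, cis to the carbonyl group, to the oxygen of an enone or enal, giving a dienol.

I read the atoms one at a time. C5 is a methyl carbon on C3, and it holds H5. C3 carries a second methyl group and is double-bonded to C8. C8 carries a methyl group of its own and is joined to C2. C2 is the carbonyl carbon: it bears O9 and the chlorophenyl ring. On the right side of the drawing, the former H5 sits on O9. So the H5-C5 bond breaks and the H5-O9 bond forms. C5-C3 rises to a double bond. C8-C2 rises to a double bond. C3-C8 drops to a single bond. C2-O9 drops to a single bond. That settles what the drawing says. The atoms C5, C3, C8, C2 and O9 make up the chain that the loop runs along.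

Now the forecast, step by step. The forecaster pictured H5 moving inside a closed loop along that chain. It reasoned that this loop should give a barrier beneath that of a direct keto-enol transfer. It expected a real price all the same, because a methyl carbon-hydrogen bond would have to be largely broken. The forecaster reasoned that the methyl groups on C3 and C8 would twist the carbonyl group out of conjugation, and that this would trim the barrier. It also expected a dienol to lie above its ketone. The forecaster argued that oxygen would be the better acceptor, so the hydrogen should sit roughly midway. It guessed one distance for H5-C5 and one for H5-O9 on that picture. It concluded that the transition state would be central. It settled on a single figure for the barrier from the cost of the dienol and the relief in the reactant.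

I leave the forecast there and go to the calculation, one item at a time. I begin with the moving hydrogen on its carbon side. The optimised reactant has an H5-C5 distance of 1.09 Å at the reactant end of the path. Then I go to the saddle point, which has an H5-C5 distance of 1.38 Å at the transition state. The forecast of 1.40 Å for H5-C5 was 0.02 Å too long, which counts as a hit.

Now the oxygen side. The finished dienol has an H5-O9 distance of 0.97 Å at the product end of the path. The saddle point has an H5-O9 distance of 1.24 Å at the transition state. The forecast of 1.25 Å for H5-O9 was 0.01 Å too long, which counts as a hit.

Lengths are done. Next I want bond orders and charges. Bond orders are Wiberg bond orders in the IAO basis and charges are IAO charges, at B3LYP-D3(BJ)/def2-SVP. The two bonds to hydrogen carry an H5-C5 bond order of 0.44 at the transition state and an H5-O9 bond order of 0.42. I move along the chain. The two bonds bound for double-bond character carry a C5-C3 bond order of 1.37 and a C8-C2 bond order of 1.35. The two bound for single-bond character carry a C3-C8 bond order of 1.35 and a C2-O9 bond order of 1.37.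

I want these as progress. H5-C5 stands at 56% of its change in bond order. H5-O9 stands at 51% of its change in bond order. On average the two forming and breaking bonds stand at 54% of their change in bond order. As to the look of the saddle point, the blind forecast that the transition state would be central holds: this is a central transition state. At the transition state, H5-C5 and H5-O9 are about equally far along. The path has a single stage.

Charges next, one atom at a time, each at both places. The moving hydrogen has a charge of 0.15 e on H5 at the reactant end of the path and a charge of 0.27 e on H5 at the transition state. The carbon it leaves has a charge of -0.39 e on C5 at the reactant end of the path and a charge of -0.46 e on C5 at the transition state. The oxygen it reaches has a charge of -0.42 e on O9 at the reactant end of the path and a charge of -0.45 e on O9 at the transition state.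

Energy comes last. The level is ωB97M-V/def2-TZVP//B3LYP-D3(BJ)/def2-SVP in the gas phase, the energies are given in electronic energy and a barrier is counted from the reactant at its lowest located minimum, unless something else is named. The step carries a reaction energy of 10.8 kcal/mol at ωB97M-V/def2-TZVP//B3LYP-D3(BJ)/def2-SVP in the gas phase, in electronic energy, between the reactant and the product, each at its lowest located minimum. Now the top of the path. The calculation gives a 31.9 kcal/mol barrier at ωB97M-V/def2-TZVP//B3LYP-D3(BJ)/def2-SVP in the gas phase, in electronic energy, above the reactant at its lowest located minimum. The blind forecast of 38.0 kcal/mol for the barrier in electronic energy above the reactant at its lowest located minimum at ωB97M-V/def2-TZVP//B3LYP-D3(BJ)/def2-SVP in the gas phase was 6.1 kcal/mol too high.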